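`C[CH:5](C)[NH:9][CH2:7][CH:4](N)O`

C4 carries an amino group, a hydroxyl group and one hydrogen, and it is joined to the methylene carbon C7. C7 is bonded to the nitrogen N9, which carries one hydrogen. N9 is also bonded to C5, the central carbon of an isopropyl group, and C5 holds two methyl groups and the hydrogen H5. Through the skeleton, the way from C5 to C4 runs over N9 and C7. The step as drawn is `C[CH:5](C)[NH:9][CH2:7][CH:4](N)O>>C[C-:5](C)[NH+:9]=[CH2:7].N[CH2:4]O`.

Which bonds must change? C4-C7 breaks, C5-H5 breaks and C4-H5 forms. H5 thus passes from C5 to C4, and the molecule comes apart into two fragments. One fragment has C4 with its amino group, its hydroxyl group and two hydrogens. The other has a formal negative charge on C5 and a formal positive charge on N9.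

What should the groups on these atoms do? The forecaster reasoned that the lone pairs of the amino and hydroxyl groups would support positive character on C4 as C4-C7 stretched. It pictured the electron pair of that bond drifting toward N9 and C7. It judged that C4 in the intact molecule would not pull a hydride, so it expected C4-C7 to stretch first and H5 to leave C5 only after that. It thought that the two methyl groups would help C5 only poorly, so it expected the hydrogen motion to come late.

How should the path look as a whole? The forecaster argued that the formal carbanion on C5 would find scant support and that the step should be strongly uphill. It expected a late transition state resembling the separated fragments, with the hydrogen mostly transferred. The forecaster reasoned that the constrained geometry of the transfer and the charges of the fragment would both push the barrier up. The forecaster concluded that bond cleavage and then hydrogen transfer would give a path in two stages.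

Now the path itself. What follows is electronic energy at B3LYP-D3(BJ)/def2-SVP in the gas phase wherever nothing else is named, with each barrier counted from the minimum at the reactant end of the path. Bond orders are Wiberg bond orders in the IAO basis and charges are IAO charges. Look at the two bonds to H5 and at the bond between C4 and C7: 25% into the stretch of the path in which the bonds change, the electronic energy at B3LYP-D3(BJ)/def2-SVP in the gas phase stands at 57.6 kcal/mol above the minimum at the reactant end of the path; C4-H5 is 1.93 Å long (bond order 0.04), C5-H5 is 1.09 Å long (0.87), C4-C7 is 2.15 Å long (0.72).

Where does the transition state lie? The transition state lies at 72% of the stretch of the path in which the bonds change. The same bonds can be read again at this saddle point: 72% into the stretch of the path in which the bonds change, the electronic energy at B3LYP-D3(BJ)/def2-SVP in the gas phase stands at 82.0 kcal/mol above the minimum at the reactant end of the path; C4-H5 is 1.48 Å long (bond order 0.41), C5-H5 is 1.32 Å long (0.52), C4-C7 is 2.57 Å long (0.31). The blind forecast that the transition state would be late does not hold: judged by how far the bond changes have come, the transition state is central.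

How high is the saddle point? The calculation gives a barrier in electronic energy above the minimum at the reactant end of the path at B3LYP-D3(BJ)/def2-SVP in the gas phase that comes to 82.0 kcal/mol. Beside it stands a barrier in electronic energy above the minimum at the reactant end of the path at ωB97M-V/def2-TZVP//B3LYP-D3(BJ)/def2-SVP in the gas phase that comes to 89.9 kcal/mol. On the height of this climb, the blind forecast of 58.0 kcal/mol for the barrier in electronic energy above the minimum at the reactant end of the path at B3LYP-D3(BJ)/def2-SVP in the gas phase lies 24.0 kcal/mol under the calculated value.

Do the bonds change together or one after the other? C4-C7 is half changed at 60% of the stretch of the path in which the bonds change, and C5-H5 is half changed at 73% of that stretch. C4-H5 is half changed at 73% of that stretch. C4-C7 is further along than C5-H5 at the transition state. The blind forecast that C4-C7 would change before C5-H5 along the path has the numbers leaning its way: they put C4-C7 ahead, though not by enough on every measure for a firm call. The shape of the profile: the forecast that the path would run in two stages does not hold: the path runs in one stage.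

Beyond the saddle point the same bonds come up once more: 99% into the stretch of the path in which the bonds change, the electronic energy at B3LYP-D3(BJ)/def2-SVP in the gas phase stands at 60.7 kcal/mol above the minimum at the reactant end of the path; C4-H5 is 1.11 Å long (bond order 0.88), C5-H5 is 1.86 Å long (0.06), C4-C7 is 2.72 Å long (0.03). At 99% of that stretch the path is not yet at its end: the energy there lies 25.2 kcal/mol above the minimum at the product end of the path. The whole step carries a 35.5 kcal/mol reaction energy in electronic energy between the minima at the two ends of the path at B3LYP-D3(BJ)/def2-SVP in the gas phase. With the geometries unchanged, a better level, ωB97M-V/def2-TZVP, gives this step a reaction energy of +45.6 kcal/mol.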